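`C[N:1]1[C:3](=[O:5])[C:4](=O)[C:8](Cl)=[C:9]1c1c(F)c(F)c(F)c(F)c1F>>C/[N:1]=[C:9](\c1c(F)c(F)c(F)c(F)c1F)[C:8](Cl)=[C:4]=O.[C-:3]#[O+:5]`

`CC(C)(C)[C:9]1=[C:8](Cl)[C:4](=O)[C:3](=[O:5])[N:1]1C>>CC(C)(C)/[C:9](=[N:1]\C)[C:8](Cl)=[C:4]=O.[C-:3]#[O+:5]`

Read from left to right, both reactions drawn here are of one class: each is a loss of carbon monoxide from a pyrrole-2,3-dione to an imidoylketene.

The two structures differ at one position, the group on C9: a benzene ring bearing five fluorine atoms in the pentafluorophenyl member, a carbon bearing three methyl groups in the tert-butyl member. Apart from that group, both reactants are the same molecule, built on a five-membered ring of N1, C3, C4, C8 and C9. N1 carries a methyl group and is bonded to C3 and C9. C3 and C4 are neighbouring carbonyl carbons, and O5 is the oxygen on C3. C8 carries a chlorine atom and is joined to C9 by the carbon-carbon double bond of the ring. In both members two bonds break, N1-C3 and C3-C4, which are the two ring bonds of C3. No bond forms between atoms that were unbonded in the reactant. The order of four other bonds changes as drawn: N1-C9 rises to a double bond, C4-C8 rises to a double bond, C8-C9 drops to a single bond, and C3-O5 rises to a triple bond. The varied group sits on C9, an atom that neither gains nor loses a neighbour and is bonded directly to N1, one end of the breaking bond N1-C3. The products are carbon monoxide, made up of C3 and O5, and an open-chain ketene in which C4 keeps its oxygen, C8 keeps its chlorine, C9 keeps the varied group, and N1 keeps its methyl group as an imine nitrogen.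

Either member's barrier starts from the reactant at its lowest located minimum; the barriers are given in electronic energy, in the gas phase; the energies at both levels rest on the geometries optimised at B3LYP-D3(BJ)/def2-SVP; which barrier is the lower is said only for gaps over 1.0 kcal/mol. At B3LYP-D3(BJ)/def2-SVP the barrier is 48.2 kcal/mol for the pentafluorophenyl member and 55.1 kcal/mol for the tert-butyl member; between the two lies a gap of 6.9 kcal/mol, the pentafluorophenyl member being the lower. At ωB97M-V/def2-TZVP the calculation gives 45.6 kcal/mol for the pentafluorophenyl member and 52.2 kcal/mol for the tert-butyl member; between the two lies a gap of 6.6 kcal/mol, the pentafluorophenyl member being the lower. From B3LYP-D3(BJ)/def2-SVP to ωB97M-V/def2-TZVP the pentafluorophenyl member's barrier moves by -2.6 kcal/mol and the tert-butyl member's by -2.9 kcal/mol; the tert-butyl member's barrier less the pentafluorophenyl member's makes a gap of +6.9 kcal/mol before the change and of +6.6 kcal/mol after, a move of 0.3 kcal/mol. For the 218 pairs counted in this class, which 155 reactions make up, by size, the median move is 2.7 kcal/mol for a barrier and 0.4 kcal/mol for a gap, and eight gaps of ten move by 1.0 kcal/mol or less; of the 152 pairs whose gap is called at B3LYP-D3(BJ)/def2-SVP, the order at ωB97M-V/def2-TZVP is the same in 131, the reverse in none and too close to call in 21; this pair is one of those counted. As for a further pair of this class, the gap at B3LYP-D3(BJ)/def2-SVP carries over to ωB97M-V/def2-TZVP as it is, within 1.0 kcal/mol in eight cases of ten; a barrier by itself moves by 2.7 kcal/mol in the median, at least twice as far as a gap (0.4 kcal/mol); how true either level is lies outside these numbers. Here the gap moves by 0.3 kcal/mol, which is within the allowance of 1.0 kcal/mol; and the order stands: the lower barrier is the pentafluorophenyl member's at B3LYP-D3(BJ)/def2-SVP and at ωB97M-V/def2-TZVP.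

How often such an estimate holds was counted on some computed cases of the class; for further cases it may hold less often.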